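`C[C:2](C)([S@+:6](c1ccncc1)[CH2-:8])[CH3:1]`

H1-C8, H1-C1 and C2-S6 are the bonds to be made or broken in `C[C:2](C)([S@+:6](c1ccncc1)[CH2-:8])[CH3:1]>>c1cc([S:6][CH3:8])ccn1.C[C:2](C)=[CH2:1]`. H1-C8 forms, while H1-C1 and C2-S6 break.

The step drawn here, read from left to right, is an alpha',beta elimination of a free sulfonium ylide over five centres, the ylide carbon taking the beta hydrogen, giving an alkene and a sulfide.

What is the reactant? In `[CH2-:8][S@@+:6](c1ccncc1)[C:2](C)(C)[CH3:1]`, the sulfur atom S6 carries a formal positive charge and three carbon substituents: C8, C2 and a six-membered pyridine ring. The ring is joined to S6 through the ring carbon opposite its nitrogen.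

What sits at the carbon that takes the hydrogen? C8 is a methylene carbon with a formal negative charge and two hydrogens, and it is bonded directly to S6.

Where does the hydrogen start? C2 is the central carbon of a tert-butyl group, bonded to S6, to C1 and to two further methyl groups. C1 is a methyl carbon, and H1 is one of its three hydrogens.

What is new in the products? In `[CH3:8][S:6]c1ccncc1`, C8 is a methyl carbon that bears the former H1, and the neutral S6 holds two carbons. In `[CH2:1]=[C:2](C)C`, C1-C2 rises to a double bond, with C1 as a methylene end.

Harmonic frequencies, geometries and energies all come from B3LYP-D3(BJ)/def2-SVP; an ideal gas, 1 atm, 298.15 K; both barriers are heights above the reactant at its lowest located minimum; throughout this class one molecule passes through the saddle point. A Gibbs free energy of activation adds to the electronic barrier the changes in zero-point energy, thermal enthalpy and, times minus the temperature, entropy. A barrier of 6.6 kcal/mol in free energy stands beside this step's electronic barrier of 8.8 kcal/mol: the correction is -2.2 kcal/mol. A median correction of -1.9 kcal/mol comes from 62 counted steps of the class; the range -2.4 kcal/mol to -1.3 kcal/mol covers four of five; the step told here lies inside that range. Take 1.9 kcal/mol off a further step's electronic barrier to estimate its barrier in free energy; of the class's counted steps at least four in five lay within the margin, 0.6 kcal/mol. 8.8 kcal/mol less 1.9 kcal/mol leaves 6.9 kcal/mol; computed: 6.6 kcal/mol; the gap, 0.3 kcal/mol, lies inside the margin. With the geometries unchanged, a better level, ωB97M-V/def2-TZVP, gives this step an electronic barrier of 19.6 kcal/mol.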